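`CC(C)[C@@]1(C)C[C@H:9]2[N:6]=[N:3][C@@H:2]1[CH:1]=[N:7]2`

C2-N3 and N6-C9 are the two bonds that have to break, and no new bond forms between any pair of atoms. The reaction, with the reacting atoms labelled, is `CC(C)[C@@]1(C)C[C@H:9]2[N:6]=[N:3][C@@H:2]1[CH:1]=[N:7]2>>CC(C)[C@@]1(C)C[CH:9]=[N:7][CH:1]=[CH:2]1.[N:3]#[N:6]`. The reactant is `CC(C)[C@@]1(C)C[C@@H:9]2[N:7]=[CH:1][C@H:2]1[N:3]=[N:6]2`, a bicycle of eight ring atoms: two bridgehead carbons are joined by three bridges of two atoms each, which gives three six-membered rings. The bridgeheads are C2 and C9, and each carries one hydrogen. One bridge is the doubly bonded nitrogen pair, with N3 on C2 and N6 on C9. A second bridge is the doubly bonded pair of C1 and N7, with C1 on C2 and N7 on C9; C1 carries one hydrogen. The third bridge consists of a quaternary carbon on C2 and a methylene group on C9. The quaternary carbon bears a methyl group and an isopropyl group, and it is the direct neighbour of C2.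

With its two links to the carbon skeleton gone, the nitrogen pair leaves as dinitrogen, `[N:3]#[N:6]`, and N3-N6 rises to a triple bond. In the ring that remains, C2-C1 rises to a double bond, C9-N7 rises to a double bond, and N7-C1 drops to a single bond. The organic product, `CC(C)[C@]1(C)[CH:2]=[CH:1][N:7]=[CH:9]C1`, is a dihydropyridine, a six-membered ring with one nitrogen. Going round it from N7, the atoms are C1, C2, the quaternary carbon, the methylene carbon and C9. The methyl and isopropyl groups stay on the quaternary carbon, which now links the alkene carbon C2 to the methylene group. The methylene group stays on C9, and C9 is doubly bonded to N7. The quaternary carbon is a stereocentre in both the reactant and the product, whereas C2 and C9 are stereocentres in the reactant alone.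

40 reactions that we have computed ourselves make up a card of this reaction's class: each, as drawn, a retro-Diels-Alder loss of dinitrogen from the bicyclic adduct of an azine and an alkene, each with a path that joins its two ends; all of them start from the adduct of a 1,2,4-triazine and a 1,1-disubstituted alkene. At ωB97M-V/def2-TZVP//B3LYP-D3(BJ)/def2-SVP in the gas phase, all energies are electronic; a barrier counts from the minimum at the reactant end of the path. The card's barriers have a median of 10.2 kcal/mol; eight of ten lie between 9.3 kcal/mol and 11.2 kcal/mol. With each member left out in turn, the median of the others misses its barrier by 0.7 kcal/mol on the mean and comes within two kcal/mol for 100% of them. This reaction's own estimate, made without it, is 10.2 kcal/mol. Calculated, the barrier is 12.0 kcal/mol. This barrier lies over the upper end of the span in which eight of ten of the card's barriers lie. At 1.8 kcal/mol too low, the estimate's miss is larger than the card's mean error of 0.7 kcal/mol. At the saddle point, C2-N3: between 1.80 Å and 1.87 Å in eight of ten of the card's reactions, 1.82 Å by the card's estimate, 1.86 Å in the calculation; N6-C9: between 1.77 Å and 1.84 Å in eight of ten of the card's reactions, 1.82 Å by the card's estimate, 1.82 Å in the calculation. Judged by how far the bond changes have come, the transition state is central.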